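`O=C(C(F)(F)F)[C@:9]1(C(F)(F)F)[CH2:2][C:1](=O)[O:5]1`

Which bonds between C1, C2, O5 and C9 have to be made and broken in `O=C(C(F)(F)F)[C@:9]1(C(F)(F)F)[CH2:2][C:1](=O)[O:5]1>>O=[C:1]=[O:5].O=C(C(F)(F)F)[C:9](C(F)(F)F)=[CH2:2]`, and what barrier does that step have? The step drawn here, read from left to right, is a loss of carbon dioxide from a beta-lactone ([2+2] cycloreversion to an alkene).

Two bonds have to break: C2-C1 and C9-O5. The bonds C2-C9 and O5-C1 are single bonds in the reactant, and each rises to a double bond in the same step. No bond appears between two atoms that were apart in the reactant.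

The reactant `O=C(C(F)(F)F)[C@:9]1(C(F)(F)F)[CH2:2][C:1](=O)[O:5]1` holds a four-membered ring of C1, C2, C9 and O5. C1 is the carbonyl carbon of the lactone: besides its ring bonds to C2 and O5 it bears a double-bonded oxygen. C2 is a methylene carbon with two hydrogens, bonded to C1 and C9. O5 is the ring oxygen, bonded to C1 and C9, and it carries no further group. C9 has no hydrogen: besides its ring bonds to C2 and O5 it bears a trifluoromethyl group and a trifluoroacetyl group, attached through that group's carbonyl carbon. These four different substituents make C9 a stereocentre, drawn here with one configuration. The trifluoroacetyl carbonyl and both trifluoromethyl groups stand unchanged on both sides of the arrow.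

Two molecules come out of the step. In carbon dioxide, `O=[C:1]=[O:5]`, C1 now bears two double-bonded oxygens, O5 being one of them. The other product, `[CH2:2]=[C:9](C(=O)C(F)(F)F)C(F)(F)F`, is an alkene with its new double bond at C2-C9: C2 is a methylene end, and C9 bears the trifluoromethyl and trifluoroacetyl groups.

Counted from the reactant at its lowest located minimum: electronic energies, gas phase, geometries from B3LYP-D3(BJ)/def2-SVP throughout. The barrier of this step: 42.7 kcal/mol at B3LYP-D3(BJ)/def2-SVP; 40.7 kcal/mol at B3LYP-D3(BJ)/def2-TZVP; the move, -2.0 kcal/mol. The class's own record, 166 steps computed alike: a median move of -3.1 kcal/mol, eight of ten from -3.9 kcal/mol to -2.3 kcal/mol: this step lies over the upper end of that span. For a next step of this class computed alike: add the class's median to the barrier at B3LYP-D3(BJ)/def2-SVP and allow for 0.8 kcal/mol: so near the sum came to the barrier at B3LYP-D3(BJ)/def2-TZVP in eight of ten or more of these steps. Tried on this step: 39.6 kcal/mol expected, 40.7 kcal/mol found at B3LYP-D3(BJ)/def2-TZVP: off by 1.1 kcal/mol, outside the allowance. With the geometries unchanged, a better level, ωB97M-V/def2-TZVP, gives this step a barrier of 49.2 kcal/mol.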